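Bonds to make and break, reading `C[C:5](=O)[C@@:4]1(C)[CH:3]=[CH:9][CH:2]=[CH:6]1>>C[C:5](=O)[C@@H:3]1[C:4](C)=[CH:6][CH:2]=[CH:9]1`: C5-C3 forms and C5-C4 breaks. As drawn, from left to right, this step is a [1,5]-sigmatropic shift of an acyl group around a cyclopentadiene ring. One molecule goes in and one comes out, and the two are isomers. The reactant is a five-membered carbon ring in which C4 is the one ring atom with four single bonds. C4 carries a methyl group and an acetyl group, attached through the carbonyl carbon C5, and it has no hydrogen. The other four ring atoms run C3, C9, C2, C6, each with one hydrogen, and the ring closes from C6 back to C4. Double bonds stand between C3 and C9 and between C2 and C6, with a single bond between C9 and C2. C3 and C6 are the two ring neighbours of C4 and are equivalent by connectivity; the step as drawn takes the acetyl group to C3. At C5 the oxygen and the methyl group stay in place, and its ring partner changes from C4 to C3. The ring keeps all five atoms, C3 and C4 stay bonded to each other, and no hydrogen changes its carbon. Within the ring, C4-C6 rises to a double bond, C9-C2 rises to a double bond, C3-C9 drops to a single bond and C2-C6 drops to a single bond. In the product C3 is the ring atom with four single bonds, bearing hydrogen, the acetyl group, C4 and C9, and it is drawn as a stereocentre; C4 now bears the methyl group and its double bond to C6. Geometries from B3LYP-D3(BJ)/def2-SVP; on them electronic energies in the gas phase, barriers from the reactant at its lowest located minimum. Between B3LYP-D3(BJ)/def2-SVP and B3LYP-D3(BJ)/def2-TZVP this step's barrier moves by +0.3 kcal/mol: from 19.1 kcal/mol to 19.4 kcal/mol. Among the 136 steps of its class computed alike the median move is +0.3 kcal/mol; between -0.4 kcal/mol and +0.8 kcal/mol lie eight of ten: this step lies inside that span. The class's median move, +0.3 kcal/mol, is small: what counts on a next step of this class computed alike is the allowance: the barrier at B3LYP-D3(BJ)/def2-SVP with the median added came within 0.7 kcal/mol of the barrier at B3LYP-D3(BJ)/def2-TZVP in eight of ten or more of these steps. On this step itself 19.1 kcal/mol with the median added gives 19.4 kcal/mol, 0.0 kcal/mol from the 19.4 kcal/mol at B3LYP-D3(BJ)/def2-TZVP: within that allowance; taken as it is, the barrier at B3LYP-D3(BJ)/def2-SVP misses that at B3LYP-D3(BJ)/def2-TZVP by 0.3 kcal/mol; this step is one of the 136 steps counted.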